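`CO[C:6]([O:4][CH2:2][C:9](c1ccccc1)=[CH2:7])=[S:5]>>CO[C:6](=[O:4])[S:5][CH2:7][C:9](c1ccccc1)=[CH2:2]`

`CO[C:6]([O:4][CH2:2][C:9](CC(C)C)=[CH2:7])=[S:5]>>CO[C:6](=[O:4])[S:5][CH2:7][C:9](CC(C)C)=[CH2:2]`

Each of the two reactions drawn here, read from left to right, is a [3,3] rearrangement of an O-allylic thiono compound to the S-allylic thiolo compound, drawn as one step.

In both the phenyl member and the isobutyl member the same chain of six atoms reacts: S5, C6, O4, C2, C9 and C7, in that order. C6 carries a methoxy group, which stays in place, and it is double-bonded to S5 and single-bonded to O4. O4 is joined to the methylene carbon C2, C2 is joined to C9, and C9 is double-bonded to the terminal methylene carbon C7. The new bond S5-C7 forms, and O4-C2 breaks. In the same step C6-O4 rises to a double bond, S5-C6 drops to a single bond, C2-C9 rises to a double bond and C9-C7 drops to a single bond. The two members differ in one group, the substituent on C9: a phenyl group in the phenyl member, and in the isobutyl member an isobutyl group, attached through its methylene carbon. C9 is the central carbon of the allyl unit, and it stands next to C7, the carbon of the new bond, and next to C2, the carbon of the broken bond. Each product has C6 as a carbonyl carbon bearing the methoxy group and S5; S5 is bonded to C7, and C9, with its group, carries C2 as the terminal methylene carbon.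

Both members' barriers are counted from the reactant at its lowest located minimum; each structure is the one optimised in the gas phase, with the solvent model added by a single-point calculation; two barriers that lie 1.0 kcal/mol or less apart count as too close to call; every barrier below is an electronic energy at B3LYP-D3(BJ)/def2-SVP.

For the phenyl member the barrier in the gas phase is 23.7 kcal/mol, for the isobutyl member it is 26.7 kcal/mol; the phenyl member's is the lower by 3.0 kcal/mol.

In a conductor-like polarizable continuum model of toluene the barrier is 23.4 kcal/mol for the phenyl member and 25.9 kcal/mol for the isobutyl member: the two lie 2.5 kcal/mol apart, and the phenyl member has the lower barrier.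

Between the gas phase and the conductor-like model of toluene the two barriers move by -0.3 kcal/mol (the phenyl member) and -0.8 kcal/mol (the isobutyl member); the isobutyl member's barrier less the phenyl member's makes a gap of +3.0 kcal/mol before the change and of +2.5 kcal/mol after, a move of 0.5 kcal/mol.

For the 143 pairs counted in this class, which 121 reactions make up, a single barrier moves by a median of 0.9 kcal/mol, the gap of a pair by a median of 0.3 kcal/mol, signs left aside; eight of ten gaps stay within 0.7 kcal/mol; of the 79 pairs whose gap is called in the gas phase, the order in the conductor-like model of toluene is the same in 72, the reverse in none and too close to call in 7; the count takes in this pair too.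

As for a further pair of this class, carry the gap over from the gas phase to the conductor-like model of toluene unchanged and allow 0.7 kcal/mol, which covers eight cases of ten; a single barrier is another matter: its median move, 0.9 kcal/mol, is at least twice the gap's, 0.3 kcal/mol; none of these numbers says how accurate the continuum model is.

The gap of this pair moves by 0.5 kcal/mol, which lies within the 0.7 kcal/mol that covers eight cases of ten; the order of the two holds, with the phenyl member the lower in the gas phase as in the conductor-like model of toluene.

How often such an estimate holds was counted on some computed cases of the class; for further cases it may hold less often.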